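Start with what sits on the reacting atoms, before anything happens. Here are the two molecules: `CC(C)(C)C[C:7]#[CH:3]` and `C[B:1](Cl)[Cl:6]`. What does the alkyne carry? C3 is its end carbon and bears one hydrogen, while C7 bears a methylene group, and behind that methylene stands a tert-butyl group. What sits on the boron? B1 carries a methyl group and two chlorines, and one of those chlorines is labelled Cl6.

Now read the whole step as drawn: `CC(C)(C)C[C:7]#[CH:3].C[B:1](Cl)[Cl:6]>>CC(C)(C)C/[C:7](=[CH:3]/[Cl:6])[B:1](C)Cl`. What has changed on the right? C7 now holds the boron, and C3 holds Cl6 and keeps its hydrogen. B1 keeps its methyl group and the other chlorine. So C7-B1 forms, C3-Cl6 forms and B1-Cl6 breaks, and C7-C3 is drawn triple on the left and double on the right. The step drawn here, read from left to right, is a haloboration of an alkyne, boron and the halogen adding to one side over four centres.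

The saddle point and the minima on both sides were optimised at B3LYP-D3(BJ)/def2-SVP, and every other level you meet today is a single point on those geometries. That leaves you with open questions. How high is this saddle point? How far does the number differ from level to level? And what separates the two ends of the step?

Energies are given in electronic energy at B3LYP-D3(BJ)/def2-SVP in the gas phase and a barrier is counted from the separated molecules, unless something else is named. For the geometry's own level, the calculation finds a barrier of 15.0 kcal/mol above the separated molecules, in electronic energy at B3LYP-D3(BJ)/def2-SVP in the gas phase. Take the first single point, and you have a barrier of 19.3 kcal/mol above the separated molecules, in electronic energy at M06-2X/6-311+G(d,p)//B3LYP-D3(BJ)/def2-SVP in the gas phase. Take the second, and you have a barrier of 18.5 kcal/mol above the separated molecules, in electronic energy at ωB97M-V/def2-TZVP//B3LYP-D3(BJ)/def2-SVP in the gas phase.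

What about the two ends of the step? Begin with a reaction energy that comes to -16.8 kcal/mol between the separate, relaxed molecules of the two sides, in electronic energy at B3LYP-D3(BJ)/def2-SVP in the gas phase. Next comes a reaction energy that comes to -12.6 kcal/mol between the separate, relaxed molecules of the two sides, in electronic energy at M06-2X/6-311+G(d,p)//B3LYP-D3(BJ)/def2-SVP in the gas phase. The last of the three is a reaction energy that comes to -13.2 kcal/mol between the separate, relaxed molecules of the two sides, in electronic energy at ωB97M-V/def2-TZVP//B3LYP-D3(BJ)/def2-SVP in the gas phase.

Now back to the saddle point: what is the shift for each single point? With B3LYP-D3(BJ)/def2-SVP as the reference, M06-2X/6-311+G(d,p)//B3LYP-D3(BJ)/def2-SVP gives a barrier, counted from the separated molecules, that is 4.3 kcal/mol higher, in electronic energy in the gas phase. And for the second one? With B3LYP-D3(BJ)/def2-SVP as the reference, ωB97M-V/def2-TZVP//B3LYP-D3(BJ)/def2-SVP gives a barrier, counted from the separated molecules, that is 3.5 kcal/mol higher, in electronic energy in the gas phase.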